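I start with the drawing: `COC(=O)[c:1]1o[cH:5][cH:2][cH:6]1.CC(=O)OC[CH:3]=[O:4]>>COC(=O)[C@:1]12O[C@H:5]([CH:2]=[CH:6]1)[O:4][C@H:3]2COC(C)=O`. The ester group sits on C1. The ring oxygen stands between C1 and C5, and C5 carries a hydrogen. C3 is the aldehyde carbon, double-bonded to O4, and it bears the acetoxymethyl group.

As drawn, from left to right, this step is a hetero-Diels-Alder reaction of a diene with a heterodienophile.

Now the bonds. C1-C3 forms. C5-O4 forms. C3-O4 drops to a single bond. C1-C6 and C2-C5 each drop to a single bond, and C6-C2 rises to a double bond. At the transition state the reacting atoms form a ring of six atoms, and this is the exo path, with the acetoxymethyl group as the reference.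

What would a forecaster make of this? From the structures one would expect a reluctant diene in the furan ring. The forecaster reasoned that the ester group on C1 would make that ring less willing to donate into the carbonyl. It reasoned that the carbonyl pi bond would be strong and that the acetoxymethyl group would be no strong activator. The forecaster concluded that both partners were poorly matched. Two sigma bonds replacing two pi bonds should favour the adduct. The forecaster argued that the lost stabilization of the furan ring and the strong carbonyl pi bond would eat into that gain. It expected the adduct to lie below the reactants.

Now I need an energy. The level is ωB97M-V/def2-TZVP//B3LYP-D3(BJ)/def2-SVP in the gas phase, the energies are given in electronic energy and a barrier is counted from the separated molecules, unless something else is named. The calculation arrives at a barrier that comes to 21.4 kcal/mol above the separated molecules, in electronic energy at ωB97M-V/def2-TZVP//B3LYP-D3(BJ)/def2-SVP in the gas phase. Concerning this climb, the blind forecast of 31.0 kcal/mol for the barrier in electronic energy above the separated molecules at ωB97M-V/def2-TZVP//B3LYP-D3(BJ)/def2-SVP in the gas phase proved 9.6 kcal/mol too high.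

From where do I count? The partners can also start as a pair. The same saddle point then carries a barrier that comes to 29.0 kcal/mol above the complex of the two partners, in electronic energy at ωB97M-V/def2-TZVP//B3LYP-D3(BJ)/def2-SVP in the gas phase. I compare the two zeros at the level of the geometry. Counted from the complex of the two partners the barrier in electronic energy at B3LYP-D3(BJ)/def2-SVP in the gas phase is 10.6 kcal/mol higher than counted from the separated molecules. One caution: in a basis of this size each partner borrows the other's basis functions once the two are close, which lowers the complex and the transition state by a few kcal/mol against the separated molecules (basis-set superposition).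

I turn to the method and keep the structures fixed. Level after level on the same structures (the saddle point and the minima on both sides, from B3LYP-D3(BJ)/def2-SVP), the barrier in electronic energy above the separated molecules in the gas phase reads 19.7 kcal/mol at B3LYP-D3(BJ)/def2-SVP, 25.3 kcal/mol at B3LYP-D3(BJ)/def2-TZVP, 20.6 kcal/mol at M06-2X/6-311+G(d,p), 22.7 kcal/mol at M06-2X/def2-TZVP and 21.4 kcal/mol at ωB97M-V/def2-TZVP. I take the shifts one at a time. With B3LYP-D3(BJ)/def2-SVP as the reference, B3LYP-D3(BJ)/def2-TZVP//B3LYP-D3(BJ)/def2-SVP gives a barrier, counted from the separated molecules, that is 5.6 kcal/mol higher, in electronic energy in the gas phase. The next one is this: with B3LYP-D3(BJ)/def2-SVP as the reference, M06-2X/def2-TZVP//B3LYP-D3(BJ)/def2-SVP gives a barrier, counted from the separated molecules, that is 3.0 kcal/mol higher, in electronic energy in the gas phase. The third pairing stays close: with B3LYP-D3(BJ)/def2-SVP as the reference, M06-2X/6-311+G(d,p)//B3LYP-D3(BJ)/def2-SVP moves the barrier, counted from the separated molecules, by no more than 0.9 kcal/mol, in electronic energy in the gas phase: the two values count as about the same.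

Last, I change the medium. One solvent comes with two models. Going from the gas phase to a conductor-like polarizable continuum model of acetonitrile at B3LYP-D3(BJ)/def2-SVP, in electronic energy, raises the barrier, counted from the separated molecules, by 2.9 kcal/mol, and going from the gas phase to the SMD (solvation model based on density) continuum model of acetonitrile at B3LYP-D3(BJ)/def2-SVP, in electronic energy, raises the barrier, counted from the separated molecules, by 2.8 kcal/mol. The second solvent also comes with two. Going from the gas phase to a conductor-like polarizable continuum model of toluene at B3LYP-D3(BJ)/def2-SVP, in electronic energy, raises the barrier, counted from the separated molecules, by 1.6 kcal/mol, and going from the gas phase to the SMD (solvation model based on density) continuum model of toluene at B3LYP-D3(BJ)/def2-SVP, in electronic energy, raises the barrier, counted from the separated molecules, by 2.0 kcal/mol.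

Where does the step lead? The step has a reaction energy that comes to 0.5 kcal/mol between the separate, relaxed molecules of the two sides, in electronic energy at ωB97M-V/def2-TZVP//B3LYP-D3(BJ)/def2-SVP in the gas phase. The blind forecast of -4.0 kcal/mol for the reaction energy in electronic energy between the separate, relaxed molecules of the two sides at ωB97M-V/def2-TZVP//B3LYP-D3(BJ)/def2-SVP in the gas phase proved 4.5 kcal/mol too low. The path has a reaction energy that comes to 8.0 kcal/mol between the minima at the two ends of the path, in electronic energy at ωB97M-V/def2-TZVP//B3LYP-D3(BJ)/def2-SVP in the gas phase. The geometry's level gives a reaction energy that comes to 15.0 kcal/mol between the minima at the two ends of the path, in electronic energy at B3LYP-D3(BJ)/def2-SVP in the gas phase.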